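Bonds to make and break in `CCOC(=O)c1ccc(/[N:5]=[CH:8]/[C:2](C)=[N+:3]=[N-:6])cc1>>CCOC(=O)c1ccc(-[n:5]2[cH:8][c:2](C)[n:3][n:6]2)cc1`: N5-N6 forms, and it is the one new bond, while no bond is lost outright. The other changes are changes of order. N5-C8 drops to a single bond, C8-C2 rises to a double bond, C2-N3 drops to a single bond, and N3-N6 stays as a nitrogen-nitrogen link, now inside a ring.

Walk along the reactant to keep this straight. The aryl ring carries the ester group and, para to it, N5. N5 is double-bonded to C8, which carries one hydrogen. C8 is single-bonded to C2. C2 carries the methyl group and is double-bonded to N3, and N3 is double-bonded to the terminal N6. So the reactant is an imine joined through C8-C2 to a diazo group, with the formal plus on N3, the formal minus on N6, and a neutral molecule overall.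

N5, C8, C2, N3 and N6 make an open chain, and N5 and N6 are its two ends. Joining those ends closes the chain on itself. The ring in the product is five-membered, with three nitrogens and two carbons. Going round it: N5, C8, C2, N3, N6, and back to N5. The substituents stay put: the aryl ring on N5, the hydrogen on C8, the methyl group on C2. N3 and N6 carry no substituent in the product, and the formal charges of the diazo group are gone from it as drawn. Nothing changes at the ester group or in the aryl ring.

How high is the barrier to this closure?

Each number in a solvent rests on single points at the gas-phase geometries, in electronic energy at B3LYP-D3(BJ)/def2-SVP, and is set against the gas phase; the barrier is counted from the minimum at the reactant end of the path; up to 0.5 kcal/mol counts as about the same.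

For this closure the calculation finds a barrier of 6.7 kcal/mol in the gas phase.

With the conductor-like model, acetonitrile raises the barrier by 0.9 kcal/mol; toluene raises it by 0.5 kcal/mol: the second counts as about the same as in the gas phase.

With SMD, acetonitrile raises the barrier by 0.3 kcal/mol; toluene lowers it by 0.2 kcal/mol: both count as about the same as in the gas phase.

For toluene SMD leaves the barrier 0.7 kcal/mol below the conductor-like model's, the larger of the two gaps between the models.

Charges are IAO charges.

The labelled atoms are the five of the chain, N5 and C8 of the imine and C2, N3 and N6 of the diazo group; at them N5-N6 forms, N5-C8 drops to a single bond, C8-C2 rises to a double bond, C2-N3 drops to a single bond, and N3-N6 has its bond order reduced.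

The labelled atoms bear 0.24 e less charge, whatever its sign, at the transition state than at the reactant end of the path.

Take 100 steps computed alike whose labelled atoms bear over 0.10 e less charge, signs aside, at the transition state: acetonitrile in the conductor-like model lowers the barrier in 31 of them, leaves it about the same in 35 and raises it in 34; this step is among the 34 with the higher barrier; in SMD acetonitrile leaves this step's barrier about the same.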